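`O=[C:10]1[O:4][C@H:1]2[CH:3]=[CH:2][C@:5]1(Cl)[CH:7]=[C:11]2c1ccco1>>O=[C:10]=[O:4].Cl[c:5]1[cH:2][cH:3][cH:1][c:11](-c2ccco2)[cH:7]1`

`O=[C:10]1[O:4][C@@H:1]2[CH:3]=[CH:2][C@@:5]1(C(F)(F)F)[CH:7]=[C:11]2c1ccco1>>O=[C:10]=[O:4].FC(F)(F)[c:5]1[cH:2][cH:3][cH:1][c:11](-c2ccco2)[cH:7]1`

One class holds both reactions shown: taken from left to right as drawn, either one is a retro-Diels-Alder loss of carbon dioxide from the bicyclic adduct of a 2-pyrone and an alkyne.

The chloro member and the trifluoromethyl member start from the same bicyclic frame and give off the same small molecule. On the left-hand side of each stands one bicyclic lactone: the bridgehead carbons C1 and C5 are linked by three two-atom bridges, namely the alkene C2-C3, the alkene C7-C11 and the lactone bridge of O4 and C10, with C10 carrying the carbonyl oxygen. C1 bears a hydrogen and C11 bears a furan ring. On the right-hand side stand two molecules: carbon dioxide, made of C10, O4 and the carbonyl oxygen, and a benzene ring, made of C1, C2, C3, C5, C7 and C11. Two bonds break, C5-C10 and C1-O4. O4-C10 rises to a double bond. C5-C2, C5-C7, C3-C1 and C1-C11 gain double-bond character, and C2-C3 and C7-C11, drawn double on the left-hand side, become bonds of the benzene ring. No bond forms between atoms that stand apart on the left-hand side. The one changed group stands on C5: a chlorine atom in the chloro member, and a trifluoromethyl group, joined through its carbon, in the trifluoromethyl member. On the left-hand side that group is on an atom whose bond breaks, C5 of C5-C10, and C1-O4 lies further off. On the right-hand side it is on the ring carbon C5, with C7 between it and the furan-bearing C11.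

Lower means further towards the negative; at 1.0 kcal/mol or less apart, two reaction energies are too close to call; the level B3LYP-D3(BJ)/def2-SVP and electronic energy are common to the four reaction energies; the same structures, those optimised in the gas phase, are used in both media; a reaction energy is, for both members, the difference between the separate, relaxed molecules of the two sides, left-hand side subtracted from right-hand side.

The chloro member's reaction energy in the gas phase amounts to -51.2 kcal/mol, the trifluoromethyl member's to -49.0 kcal/mol, so that the chloro member lies 2.2 kcal/mol lower.

The reaction energies in a conductor-like polarizable continuum model of acetonitrile are -47.8 kcal/mol (the chloro member) and -46.4 kcal/mol (the trifluoromethyl member): a difference of 1.4 kcal/mol, and the chloro member lies lower.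

Run the trifluoromethyl member's reaction forwards and the chloro member's backwards, on paper: the energy of that exchange is the trifluoromethyl member's reaction energy less the chloro member's.

Between the gas phase and the conductor-like model of acetonitrile the shifts in reaction energy are +3.4 kcal/mol for the chloro member, +2.6 kcal/mol for the trifluoromethyl member; the difference between the two changes by 0.8 kcal/mol, from +2.2 kcal/mol to +1.4 kcal/mol.

For 326 pairs from 245 reactions of the class, the median shift of a reaction energy is 3.1 kcal/mol in size, the median change of a difference 0.3 kcal/mol; eight in ten differences change by 0.5 kcal/mol or less; of 247 pairs with a lower member in the gas phase, that member is still the lower in the conductor-like model of acetonitrile in 234, the other one in none, and the call is too close in 13; that count includes this pair.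

On a further pair from this class, the difference in the gas phase serves as the estimate in the conductor-like model of acetonitrile, to within 0.5 kcal/mol eight times out of ten; in 234 of the 247 ranked pairs the lower member stays the same; single reaction energies are shifted at least twice as much, 3.1 kcal/mol against 0.3 kcal/mol in the median; the accuracy of the continuum model is not what these counts test.

This pair: a change of 0.8 kcal/mol in the difference, outside the 0.5 kcal/mol that covers eight pairs in ten; in the gas phase as in the conductor-like model of acetonitrile, the lower reaction energy belongs to the chloro member.

How often such an estimate holds was counted on some computed cases of the class; for further cases it may hold less often.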